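`COC(=O)c1ccc(/[N:5]=[C:7](\C)[N-:6][N+:2]#[C:1]C)cc1`

Begin with what hangs on the reacting atoms. C1 carries a methyl group and is triply bonded to N2, which bears a formal plus charge. N2 is joined to N6, which bears a formal minus charge. N6 is joined to C7, and C7 carries a second methyl group and a double bond to N5. On N5 sits a benzene ring, and para to N5 that ring has a methyl ester group. So the five atoms C1, N2, N6, C7 and N5 make an open chain, with a methyl group on C1 at one end and the aryl ring on N5 at the other.

The reaction as drawn is `COC(=O)c1ccc(/[N:5]=[C:7](\C)[N-:6][N+:2]#[C:1]C)cc1>>COC(=O)c1ccc(-[n:5]2[c:1](C)[n:2][n:6][c:7]2C)cc1`. As drawn, from left to right, this step is a ring closure of an N-imidoyl nitrile imine to a 4H-1,2,4-triazole.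

The product carries no formal charges and has a five-membered ring. In it C1 still holds its methyl group, C7 still holds its methyl group, and N5 still holds the aryl ring with the ester group. N2 and N6 stand side by side in the ring and carry no group. The new bond is C1-N5, the one bond that forms as drawn. In the drawn product C1-N2 drops to a double bond, C7-N5 drops to a single bond, and N6-C7 rises to a double bond.

Two conventions come in here. For the energies, barriers are counted from the minimum at the reactant end of the path; unless something else is named they are given in electronic energy, in the gas phase, at B3LYP-D3(BJ)/def2-SVP. For the bonds, by bond order is meant the Wiberg bond order in the IAO basis.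

The atoms to look at are C1 and N5, the two ends of the chain. At 1% of the stretch of the path in which the bonds change the electronic energy at B3LYP-D3(BJ)/def2-SVP in the gas phase is 5.0 kcal/mol above the minimum at the reactant end of the path, with C1-N5 at 2.60 Å (bond order 0.11).

Where does the transition state lie? The transition state lies at 14% of the stretch of the path in which the bonds change. How far have the bond changes come there? Judged by how far the bond changes have come, the transition state is early. The path has a single stage.

How high is that transition state? The calculation gives a barrier of 5.3 kcal/mol in electronic energy above the minimum at the reactant end of the path at B3LYP-D3(BJ)/def2-SVP in the gas phase. Alongside it stands a barrier of 4.2 kcal/mol in electronic energy above the minimum at the reactant end of the path at ωB97M-V/def2-TZVP//B3LYP-D3(BJ)/def2-SVP in the gas phase.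

Next, C1 and N5 are again the atoms to look at. At 25% of the stretch of the path in which the bonds change the electronic energy at B3LYP-D3(BJ)/def2-SVP in the gas phase is 4.9 kcal/mol above the minimum at the reactant end of the path, with C1-N5 at 2.34 Å (bond order 0.26). The point at 25% of that stretch is not the path's end: its energy stands 54.6 kcal/mol above the minimum at the product end of the path. The step has a reaction energy in electronic energy between the minima at the two ends of the path at B3LYP-D3(BJ)/def2-SVP in the gas phase that comes to -49.7 kcal/mol. On the same geometries the more reliable ωB97M-V/def2-TZVP gives this step a reaction energy of -57.1 kcal/mol.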